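The bonds to be made and broken stand in `CC[C:4](=[CH2:2])[CH2:3][O:5][C:9](C)=[S:8]>>CC[C:4]([CH2:2][S:8][C:9](C)=[O:5])=[CH2:3]`: S8-C2 forms and O5-C3 breaks. The drawn structures show two further pairs of changes. C9-O5 rises to a double bond and S8-C9 drops to a single bond; C3-C4 rises to a double bond and C4-C2 drops to a single bond. The ethyl group stays on C4 and the methyl group stays on C9. As drawn, from left to right, this step is a [3,3] rearrangement of an O-allylic thiono compound to the S-allylic thiolo compound, drawn as one step. The reacting atoms C2, C4, C3, O5, C9 and S8 form a ring of six atoms at the transition state, and the calculation finds its shape to be a chair.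

How high does this saddle point stand above the reactant? And what becomes of that number as one kind of energy gives way to the next? Unless something else is named, an energy here is an electronic energy at ωB97M-V/def2-TZVP on geometries from B3LYP-D3(BJ)/def2-SVP in the gas phase and a barrier is counted from the reactant at its lowest located minimum. The climb comes out as a barrier of 35.4 kcal/mol above the reactant at its lowest located minimum, in electronic energy at ωB97M-V/def2-TZVP//B3LYP-D3(BJ)/def2-SVP in the gas phase. With zero-point energy included, the step has a barrier of 33.8 kcal/mol above the reactant at its lowest located minimum, in electronic energy with zero-point energy at ωB97M-V/def2-TZVP//B3LYP-D3(BJ)/def2-SVP in the gas phase. Enthalpy brings a barrier of 33.6 kcal/mol above the reactant at its lowest located minimum, in enthalpy at ωB97M-V/def2-TZVP//B3LYP-D3(BJ)/def2-SVP in the gas phase.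

The free energy of activation is the difference in free energy between the transition state and the reactant, each taken at a given temperature and standard state. The harmonic treatment gives a barrier of 34.7 kcal/mol above the reactant at its lowest located minimum, in free energy (harmonic, 1 atm) at ωB97M-V/def2-TZVP//B3LYP-D3(BJ)/def2-SVP in the gas phase. The same treatment at the other standard state gives a barrier of 34.7 kcal/mol above the reactant at its lowest located minimum, in free energy (harmonic, 1 M) at ωB97M-V/def2-TZVP//B3LYP-D3(BJ)/def2-SVP in the gas phase. Treating the low modes after Grimme leads to a barrier of 34.3 kcal/mol above the reactant at its lowest located minimum, in free energy (low modes after Grimme, 1 atm) at ωB97M-V/def2-TZVP//B3LYP-D3(BJ)/def2-SVP in the gas phase. Moving that treatment to the other standard state leads to a barrier of 34.3 kcal/mol above the reactant at its lowest located minimum, in free energy (low modes after Grimme, 1 M) at ωB97M-V/def2-TZVP//B3LYP-D3(BJ)/def2-SVP in the gas phase.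

The same ladder can also be climbed at the level of the geometries, one shift at a time. Going from electronic energy to electronic energy with zero-point energy at B3LYP-D3(BJ)/def2-SVP in the gas phase lowers the barrier, counted from the reactant at its lowest located minimum, by 1.6 kcal/mol. Going from electronic energy to free energy (harmonic, 1 atm) at B3LYP-D3(BJ)/def2-SVP in the gas phase moves the barrier, counted from the reactant at its lowest located minimum, by 0.7 kcal/mol: the two values count as about the same. Going from electronic energy to free energy (low modes after Grimme, 1 M) at B3LYP-D3(BJ)/def2-SVP in the gas phase lowers the barrier, counted from the reactant at its lowest located minimum, by 1.1 kcal/mol.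

Where does the step lead? The step has a reaction energy of -11.8 kcal/mol between the minima at the two ends of the path, in electronic energy at B3LYP-D3(BJ)/def2-SVP in the gas phase. The path ends with a reaction energy of -13.2 kcal/mol between the minima at the two ends of the path, in electronic energy at ωB97M-V/def2-TZVP//B3LYP-D3(BJ)/def2-SVP in the gas phase.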